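`C/[N+:1]([CH2-:5])=[CH:6]\C#N.CS[C:2]#[CH:9]`

Let us walk through this one together, and you start where you always start: with the bonds. C6-C2 forms and C5-C9 forms. Those are the two new bonds, and they are what turns two separate molecules into a ring.

Look at the partners. The one is `C/[N+:1]([CH2-:5])=[CH:6]\C#N`. Its nitrogen N1 carries a methyl group and a formal positive charge; on one side of it stands the methylene end C5 with a formal negative charge, on the other side C6, which bears a hydrogen and the cyano group. The other partner is `CS[C:2]#[CH:9]`, an alkyne. C2 carries the methylthio group and C9 carries a hydrogen. What comes out? The product is `CS[C:2]1=[CH:9][CH2:5][N:1](C)[C@H:6]1C#N`, and you can count its ring yourself: five atoms, one of them nitrogen. As drawn, the triple bond of the alkyne has become the double bond of the ring, and the N1-C6 double bond has become a single bond.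

So what is open? How high is the climb? Where on the path does the transition state lie? And how do the two new bonds stand at each place where you stop to look?

Two conventions, then we go. On the bookkeeping of electrons, the bond orders are of Wiberg's kind, in the IAO basis and the charges are IAO charges. On energies, unless something else is named, an energy here is an electronic energy at B3LYP-D3(BJ)/def2-SVP in the gas phase, and a barrier is counted from the complex of the two partners.

Now follow the path from the reactant end. Stop near the top of the climb and look at the two gaps, the one between C6 and C2 and the one between C5 and C9: at 25% of the stretch of the path in which the bonds change the electronic energy at B3LYP-D3(BJ)/def2-SVP in the gas phase is 3.6 kcal/mol above the complex of the two partners, with C6-C2 at 2.61 Å (bond order 0.15), C5-C9 at 2.36 Å (0.23).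

Is that the summit? In the calculation, the transition state comes at 26% of the stretch of the path in which the bonds change. And how is that position to be named? Here judged by how far the bond changes have come, the transition state is early.

How high, then? The path's own summit amounts to a barrier of 3.6 kcal/mol in electronic energy above the complex of the two partners at B3LYP-D3(BJ)/def2-SVP in the gas phase. Single-point energies on the same geometries yield a barrier of 5.0 kcal/mol in electronic energy above the complex of the two partners at ωB97M-V/def2-TZVP//B3LYP-D3(BJ)/def2-SVP in the gas phase.

You also asked about the two bonds one by one. For the bond at the cyano-bearing carbon, C6-C2 is half changed at 58% of the stretch of the path in which the bonds change. For the bond at the methylene end, C5-C9 is half changed at 43% of that stretch. Is there a pause anywhere, a resting place between them? The computed profile says that the path has a single stage.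

Go on past the summit toward the product end. Keep your eye on the same two distances and on the energy. Stop once again on the product side, where the ring is closing: at 76% of the stretch of the path in which the bonds change the electronic energy at B3LYP-D3(BJ)/def2-SVP in the gas phase is 29.2 kcal/mol below the complex of the two partners, with C6-C2 at 2.07 Å (bond order 0.65), C5-C9 at 1.62 Å (0.92).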